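`C[c:10]1[n:4][cH:5][cH:8][n:7][n:11]1.CC(C)(C)[CH:6]=[CH2:9]`

A methyl group sits on C10 of the ring and a tert-butyl group sits on C6 of the alkene: `C[c:10]1[n:4][cH:5][cH:8][n:7][n:11]1.CC(C)(C)[CH:6]=[CH2:9]>>CC(C)(C)[C@H:6]1[C@:10]2(C)[N:4]=[CH:5][C@@H:8]([N:7]=[N:11]2)[CH2:9]1`.

As drawn, from left to right, this step is a Diels-Alder reaction of an azine with an alkene.

On the left, `C[c:10]1[n:4][cH:5][cH:8][n:7][n:11]1` is a six-membered ring with three nitrogens, N4, N7 and N11. C10 carries the methyl group, and C8 carries one hydrogen. The other partner, `[CH2:9]=[CH:6]C(C)(C)C`, has its double bond between C6 and C9: C6 bears the tert-butyl group and one hydrogen, and C9 is a methylene end. On the right stands a single bicyclic molecule, `CC(C)(C)[C@@H:6]1[CH2:9][C@H:8]2[CH:5]=[N:4][C@:10]1(C)[N:11]=[N:7]2`. Two bonds form, C10-C6 and C8-C9. The new C10-C6 bond joins the carbon with the methyl group to the carbon with the tert-butyl group, and the new C8-C9 bond joins the ring carbon with one hydrogen to the methylene end. C10 and C8 are the bridgeheads, linked by three bridges of two atoms each: N4 and C5, N7 and N11, C6 and C9. No pair of atoms bonded on the left comes apart on the right. C6-C9 drops to a single bond. C10-N11, C10-N4, N7-C8 and C5-C8 drop to single bonds as drawn. N11-N7 and N4-C5 each rise to a double bond.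

All energies are electronic energies in the gas phase; one set of geometries, optimised at B3LYP-D3(BJ)/def2-SVP, serves both levels; reaction energies are differences between the separate, relaxed molecules of the two sides.

At B3LYP-D3(BJ)/def2-SVP this step's reaction energy is -10.1 kcal/mol; at B3LYP-D3(BJ)/def2-TZVP it is -4.0 kcal/mol: a shift of +6.1 kcal/mol.

For this class (586 counted steps), the median shift is +6.0 kcal/mol and eight of ten fall between +5.1 kcal/mol and +7.5 kcal/mol; this step is among those counted and lies inside that span.

Given a further step of the class, add 6.0 kcal/mol to the value at B3LYP-D3(BJ)/def2-SVP, and the result estimates that step's reaction energy at B3LYP-D3(BJ)/def2-TZVP, give or take 1.5 kcal/mol (how far that span reaches from its median); the margin tells how well the one level can stand in for the other in this class, not how accurate either is.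

On this step: -10.1 kcal/mol plus 6.0 kcal/mol gives -4.1 kcal/mol; at B3LYP-D3(BJ)/def2-TZVP the calculation gives -4.0 kcal/mol; the difference, 0.1 kcal/mol, is inside the margin. This step's reaction energy is better taken from ωB97M-V/def2-TZVP, which on the same geometries gives -14.0 kcal/mol.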